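`C1CC([NH2+:5][BH3-:7])C1.C[C:6](C(F)(F)F)=[O:9]>>C1CC([NH:5][BH2:7])C1.C[C@H:6](C(F)(F)F)[OH:9]`

`c1ccc([NH2+:5][BH3-:7])cc1.C[C:6](C(F)(F)F)=[O:9]>>c1ccc([NH:5][BH2:7])cc1.C[C@H:6](C(F)(F)F)[OH:9]`

One class holds both reactions shown: taken from left to right as drawn, either one is a transfer of two hydrogens from an amine borane to a carbonyl group.

The single change between the cyclobutyl member and the phenyl member is the group on N5: a cyclobutyl group in the one, a phenyl group in the other. The cyclobutyl group is a saturated ring of four carbons, the phenyl group a benzene ring of six carbons. On the left-hand side of each reaction stand two molecules. One is the amine borane, with N5 bonded to B7, a formal plus charge on N5, a formal minus charge on B7, H5 on N5 and H7 on B7. The other, identical in both members, is a ketone: its carbonyl carbon C6 carries a methyl group and a trifluoromethyl group and is double-bonded to O9. On the right-hand side again stand two molecules. One has N5 bonded to B7, with neither atom carrying a formal charge. The other is an alcohol, the same in both members, with the former H7 on C6 and the former H5 on O9. In both reactions the right-hand side has two bonds that the left-hand side lacks, H5-O9 and H7-C6, and H5-N5 and B7-H7 are gone. C6-O9 drops to a single bond. The changed group stands on N5 on both sides, directly on an atom whose bonds change. On the right-hand side it belongs to the molecule that holds N5 and B7, apart from C6 and O9.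

Both reaction energies are defined alike: the difference between the separate, relaxed molecules of the two sides, with the left-hand side subtracted; lower means more negative or less positive, and a lower member is named only where the two differ by more than 1.0 kcal/mol; the structures of reactants and products were optimised once, at B3LYP-D3(BJ)/def2-SVP, and both levels use them; what is compared throughout is the electronic reaction energy in the gas phase.

The cyclobutyl member's reaction energy at B3LYP/def2-SVP amounts to -27.2 kcal/mol, the phenyl member's to -31.9 kcal/mol: the phenyl member is lower in reaction energy by 4.7 kcal/mol.

At B3LYP-D3(BJ)/def2-SVP the cyclobutyl member shows a reaction energy of -26.4 kcal/mol, the phenyl member one of -31.2 kcal/mol: a difference of 4.8 kcal/mol, and the phenyl member lies lower.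

Run the phenyl member's reaction forwards and the cyclobutyl member's backwards, on paper: the energy of that exchange is the phenyl member's reaction energy less the cyclobutyl member's.

Putting B3LYP-D3(BJ)/def2-SVP in place of B3LYP/def2-SVP shifts the cyclobutyl member's reaction energy by +0.8 kcal/mol and the phenyl member's by +0.7 kcal/mol; the difference between the two changes by 0.1 kcal/mol, from -4.7 kcal/mol to -4.8 kcal/mol.

For 271 pairs from 249 reactions of the class, a pair's difference changes by a median of 0.3 kcal/mol, against 0.5 kcal/mol for a reaction energy alone, both as sizes; in eight pairs out of ten the change is 0.6 kcal/mol or less; a lower member can be named at B3LYP/def2-SVP in 202 pairs: at B3LYP-D3(BJ)/def2-SVP the same member is lower in 187, the other in none, and the call is too close in 15; that count includes this pair.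

In the case of one more pair from this class, carry the difference at B3LYP/def2-SVP over unchanged; eight times out of ten the difference at B3LYP-D3(BJ)/def2-SVP lies within 0.6 kcal/mol of that; of the 202 ranked pairs the ranking survives in 187; for a single reaction energy the median shift is 0.5 kcal/mol, above the difference's 0.3 kcal/mol yet under two times that; agreement between the two settings is counted; the accuracy of either level is a separate matter.

This pair's own difference changes by 0.1 kcal/mol between the two settings, within the rule's 0.6 kcal/mol; at B3LYP/def2-SVP as at B3LYP-D3(BJ)/def2-SVP, the lower reaction energy belongs to the phenyl member.

How often such an estimate holds was counted on some computed cases of the class; for further cases it may hold less often.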